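`C[C:8]1=[CH:6][C:5](=O)[C@:3]1(C)C(F)(F)F`

You asked how much the group on C3 changes the barrier of this ring opening, and what else changes along with it.

Let us begin with the drawing. C3 carries a methyl group and the group that varies. C3 is bonded to the carbonyl carbon C5 and to C8, and C8 carries a second methyl group and a double bond to C6. Each reactant is a four-membered ring with one carbonyl group and one carbon-carbon double bond. The five reactants are `CC1=CC(=O)[C@]1(C)C(F)(F)F` with a trifluoromethyl group, `CC1=CC(=O)[C@@]1(C)c1ccncc1` with a 4-pyridyl group, `CC1=CC(=O)[C@]1(C)[Si](C)(C)C` with a trimethylsilyl group, `CC1=CC(=O)[C@]1(C)F` with a fluoro group and `CC1=CC(=O)[C@@]1(C)Cl` with a chloro group.

Take the trifluoromethyl member as the model: `C[C:8]1=[CH:6][C:5](=O)[C@:3]1(C)C(F)(F)F>>C/[C:8]([CH:6]=[C:5]=O)=[C:3](\C)C(F)(F)F`. The C5-C3 bond breaks, C5-C6 rises to a double bond, C8-C3 rises to a double bond and C6-C8 drops to a single bond. The same four changes run through all five members, and the open chain ends in a carbon-carbon-oxygen unit at C5.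

What differs sits directly on C3, an atom of the bond that breaks. You can sort the groups by the atom attached to C3. The trifluoromethyl and 4-pyridyl groups are attached through carbon, the trimethylsilyl group through silicon, and the fluoro and chloro groups through the halogen atom itself.

Now think through what a forecaster made of these structures. The forecaster reasoned that the varying group would rotate inward in every member and that the methyl group would rotate outward. It reasoned that each barrier would depend on how well the group tolerated that inward turn. The forecaster expected that strong donors would be punished most. It expected that the fluoro member would have the highest barrier, with its tight lone pairs and no low-lying acceptor orbital. It expected that the trimethylsilyl member would come next, as a strong donor with a polarizable bond, though that premise is probably mistaken, since a silyl group that turns inward acts mainly as an acceptor through its silicon-carbon antibonding orbitals. It judged that the chloro member would sit in the middle, since its lone pairs would be more diffuse. It thought that the trifluoromethyl member would have a lower barrier still, since its carbon-fluorine antibonding orbitals could interact favourably with the developing pi density. It expected that the 4-pyridyl member would give the lowest barrier of the five, since its low-lying pi system could accept density.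

Before the numbers, here is the convention for them: barriers are counted from the minimum at the reactant end of the path; unless something else is named they are given in electronic energy, in the gas phase, at ωB97M-V/def2-TZVP//B3LYP-D3(BJ)/def2-SVP.

Now the five barriers themselves. The blind forecast that the barriers would rise in the order the 4-pyridyl member, the trifluoromethyl member, the chloro member, the trimethylsilyl member and the fluoro member does not hold: in rising order of the barrier in electronic energy above the minimum at the reactant end of the path at ωB97M-V/def2-TZVP//B3LYP-D3(BJ)/def2-SVP in the gas phase: the trimethylsilyl member, 25.0 kcal/mol; the 4-pyridyl member, 28.7 kcal/mol; the trifluoromethyl member, 30.3 kcal/mol; the chloro member, 37.1 kcal/mol; the fluoro member, 38.7 kcal/mol. The members cover a range of 13.7 kcal/mol between the lowest and the highest value of the barrier in electronic energy above the minimum at the reactant end of the path at ωB97M-V/def2-TZVP//B3LYP-D3(BJ)/def2-SVP in the gas phase in the series.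

Next come the reaction energies. In rising order of the reaction energy in electronic energy between the minima at the two ends of the path at ωB97M-V/def2-TZVP//B3LYP-D3(BJ)/def2-SVP in the gas phase: the fluoro member, 0.6 kcal/mol; the chloro member, 2.3 kcal/mol, and the 4-pyridyl member, 2.4 kcal/mol, about the same; the trimethylsilyl member, 6.2 kcal/mol, and the trifluoromethyl member, 6.5 kcal/mol, about the same. Does the reaction energy go along with the barrier here? Among the five members, in seven of the eight pairs that differ in both, the lower barrier in electronic energy above the minimum at the reactant end of the path at ωB97M-V/def2-TZVP//B3LYP-D3(BJ)/def2-SVP in the gas phase goes with the higher reaction energy between the minima at the two ends of the path, in the other one with the lower; in two further pairs the barrier differs though the reaction energy does not.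

Let us turn to the transition states themselves. The charges are IAO charges and the bond orders are of Wiberg's kind, in the IAO basis, at B3LYP-D3(BJ)/def2-SVP. On the position along the path, the transition state of the trimethylsilyl member is central, and the transition state of the fluoro member is central. For the other three, the transition state of the trifluoromethyl member is late, the transition state of the 4-pyridyl member is late, and the transition state of the chloro member is late.

Start with the bond that breaks. In rising order of the length of C5-C3 at the transition state: the fluoro member, 2.11 Å; the 4-pyridyl member, 2.15 Å, and the chloro member, 2.17 Å, and the trimethylsilyl member, 2.17 Å, about the same; the trifluoromethyl member, 2.21 Å. Does the C5-C3 distance at the transition state go along with the barrier here? Among the five members, in five of the seven pairs that differ in both, the lower barrier in electronic energy above the minimum at the reactant end of the path at ωB97M-V/def2-TZVP//B3LYP-D3(BJ)/def2-SVP in the gas phase goes with the longer C5-C3 distance at the transition state, in the other two with the shorter: the two do not go one way together; in three further pairs the barrier differs though that distance does not.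

The atom to look at next is C3, which carries the varying group. In rising order of the charge on C3 at the transition state: the trimethylsilyl member, -0.34 e; the trifluoromethyl member, -0.14 e; the chloro member, -0.08 e, and the 4-pyridyl member, -0.07 e, about the same; the fluoro member, 0.21 e. Does the charge on C3 at the transition state go along with the barrier here? Among the five members, in eight of the nine pairs that differ in both, the lower barrier in electronic energy above the minimum at the reactant end of the path at ωB97M-V/def2-TZVP//B3LYP-D3(BJ)/def2-SVP in the gas phase goes with the more negative charge on C3 at the transition state, in the other one with the more positive; in one further pair the barrier differs though that charge does not.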